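`C[Si](C)(C)[c:7]1nc[cH:3][n:4][n:1]1.Br[C:5]#[CH:8]`

Bonds to make: C7-C5 and C3-C8. Bonds to break: C7-N1 and N4-C3. The step as drawn, for my own later reference, is `C[Si](C)(C)[c:7]1nc[cH:3][n:4][n:1]1.Br[C:5]#[CH:8]>>C[Si](C)(C)[c:7]1nc[cH:3][cH:8][c:5]1Br.[N:4]#[N:1]`. The six-membered ring of `C[Si](C)(C)[c:7]1nc[cH:3][n:4][n:1]1` holds three nitrogens, and C7 carries the trimethylsilyl group. In `[CH:8]#[C:5]Br`, C5 carries the bromine and C8 carries a hydrogen. N1 and N4 are neighbours in the ring, and they leave as `N#N`. The ring of `C[Si](C)(C)[c:7]1nc[cH:3][cH:8][c:5]1Br` has C5 bonded to C7 and C8 bonded to C3, with the bromine and the silyl group on neighbouring carbons.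

As drawn, from left to right, this step is a Diels-Alder reaction of a triazine or pyridazine with an alkyne in which dinitrogen leaves in the same kinetic step. From the saddle point the path followed at this level leads down to the aromatic ring and dinitrogen and passes the bicyclic adduct's geometry without stopping at a minimum.

The saddle point and the minima on both sides were optimised at B3LYP-D3(BJ)/def2-SVP, and every other level here is a single point on those geometries. What does each of those levels do to the barrier? How high is the barrier at each one? And what is the reaction energy at each? Here the level is B3LYP-D3(BJ)/def2-SVP in the gas phase, energies are told in electronic energy and a barrier is measured from the separated molecules, save where something else is named.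

Shifts come first. At B3LYP-D3(BJ)/def2-SVP, in electronic energy, the D3(BJ) dispersion term lowers the barrier, counted from the separated molecules, by 11.1 kcal/mol. Now the other names, one at a time. In electronic energy in the gas phase, the change from B3LYP-D3(BJ)/def2-SVP to M06-2X/6-31G(d)//B3LYP-D3(BJ)/def2-SVP raises the barrier, counted from the separated molecules, by 3.1 kcal/mol. The next level on my list is PBE0-D3(BJ)/def2-TZVP, and in electronic energy in the gas phase, the change from B3LYP-D3(BJ)/def2-SVP to PBE0-D3(BJ)/def2-TZVP//B3LYP-D3(BJ)/def2-SVP moves the barrier, counted from the separated molecules, by 0.9 kcal/mol: the two values count as about the same. The list closes with ωB97X-D/def2-TZVP, and in electronic energy in the gas phase, the change from B3LYP-D3(BJ)/def2-SVP to ωB97X-D/def2-TZVP//B3LYP-D3(BJ)/def2-SVP raises the barrier, counted from the separated molecules, by 8.6 kcal/mol.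

What, then, is the barrier itself at each level, taken in the same order? In the calculation, the barrier in electronic energy above the separated molecules in the gas phase, always with the saddle point and the minima on both sides as optimised at B3LYP-D3(BJ)/def2-SVP, comes to 20.2 kcal/mol at B3LYP-D3(BJ)/def2-SVP, 31.3 kcal/mol at B3LYP/def2-SVP, 23.3 kcal/mol at M06-2X/6-31G(d), 21.1 kcal/mol at PBE0-D3(BJ)/def2-TZVP and 28.8 kcal/mol at ωB97X-D/def2-TZVP.

Now the other end of the path, in the same order of levels once more. Starting from the geometry's own level, the calculation has a -106.1 kcal/mol reaction energy in electronic energy between the separate, relaxed molecules of the two sides at B3LYP-D3(BJ)/def2-SVP in the gas phase. Next I note a -101.1 kcal/mol reaction energy in electronic energy between the separate, relaxed molecules of the two sides at B3LYP/def2-SVP//B3LYP-D3(BJ)/def2-SVP in the gas phase. Then comes a -107.6 kcal/mol reaction energy in electronic energy between the separate, relaxed molecules of the two sides at M06-2X/6-31G(d)//B3LYP-D3(BJ)/def2-SVP in the gas phase. After that stands a -105.9 kcal/mol reaction energy in electronic energy between the separate, relaxed molecules of the two sides at PBE0-D3(BJ)/def2-TZVP//B3LYP-D3(BJ)/def2-SVP in the gas phase. My notes end with a -105.7 kcal/mol reaction energy in electronic energy between the separate, relaxed molecules of the two sides at ωB97X-D/def2-TZVP//B3LYP-D3(BJ)/def2-SVP in the gas phase.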